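Let us start with what is drawn on the board. We have `[CH:1]#[N+:8][S-:4]`: C1 carries one hydrogen and a triple bond to N8, N8 carries the formal positive charge, and S4, bonded to N8, carries the formal negative charge. Its partner is `[CH:9]1=[CH:5]CCC1`, a five-membered ring whose double bond joins C5 and C9, each with one hydrogen and a ring methylene next to it. On the way to `[CH:1]1=[N:8][S:4][C@@H:9]2CCC[C@H:5]12`, C1-C5 forms and S4-C9 forms. C1-N8 drops to a double bond, and C5-C9 drops to a single bond. A new five-membered ring closes through C1, N8, S4, C9 and C5.

How high is the climb to the saddle point of this step? And when one of us says "the barrier", which number is meant: which kind of energy, which level, which medium?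

We need a convention. Energies are given in electronic energy at ωB97M-V/def2-TZVP//B3LYP-D3(BJ)/def2-SVP in the gas phase, unless something else is named, and a barrier is counted from the separated molecules. On that footing the step carries a barrier of 8.1 kcal/mol in electronic energy above the separated molecules at ωB97M-V/def2-TZVP//B3LYP-D3(BJ)/def2-SVP in the gas phase.

Now we walk through the kinds of energy, one at a time. With zero-point energy included, the step carries a barrier of 9.5 kcal/mol in electronic energy with zero-point energy above the separated molecules at ωB97M-V/def2-TZVP//B3LYP-D3(BJ)/def2-SVP in the gas phase. Next on the board is a barrier of 8.6 kcal/mol in enthalpy above the separated molecules at ωB97M-V/def2-TZVP//B3LYP-D3(BJ)/def2-SVP in the gas phase.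

The free energy of activation is the Gibbs energy of the saddle point minus that of the starting state, at a chosen temperature and standard state. Here the calculation finds a barrier of 20.3 kcal/mol in free energy (harmonic, 1 atm) above the separated molecules at ωB97M-V/def2-TZVP//B3LYP-D3(BJ)/def2-SVP in the gas phase. With the low modes treated after Grimme, we write a barrier of 20.6 kcal/mol in free energy (low modes after Grimme, 1 atm) above the separated molecules at ωB97M-V/def2-TZVP//B3LYP-D3(BJ)/def2-SVP in the gas phase. For the molar standard state, the harmonic treatment brings a barrier of 18.4 kcal/mol in free energy (harmonic, 1 M) above the separated molecules at ωB97M-V/def2-TZVP//B3LYP-D3(BJ)/def2-SVP in the gas phase. Both changes applied bring a barrier of 18.7 kcal/mol in free energy (low modes after Grimme, 1 M) above the separated molecules at ωB97M-V/def2-TZVP//B3LYP-D3(BJ)/def2-SVP in the gas phase.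

Now we keep the geometries and change the functional and the basis set. What does each choice give? On the geometries optimised at B3LYP-D3(BJ)/def2-SVP, the saddle point's and those of the minima on both sides, the barrier in electronic energy above the separated molecules in the gas phase comes to 3.2 kcal/mol at B3LYP-D3(BJ)/def2-SVP, 8.9 kcal/mol at M06-2X/def2-TZVP, 8.1 kcal/mol at ωB97X-D/6-311+G(d,p) and 8.1 kcal/mol at ωB97M-V/def2-TZVP.

What does each level do against the one that produced the geometries? Set against B3LYP-D3(BJ)/def2-SVP, M06-2X/def2-TZVP//B3LYP-D3(BJ)/def2-SVP raises the barrier, counted from the separated molecules, by 5.7 kcal/mol, both in electronic energy in the gas phase. Set against B3LYP-D3(BJ)/def2-SVP, ωB97X-D/6-311+G(d,p)//B3LYP-D3(BJ)/def2-SVP raises the barrier, counted from the separated molecules, by 4.9 kcal/mol, both in electronic energy in the gas phase.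

Last come the continuum models, one solvent at a time. Going from the gas phase to a conductor-like polarizable continuum model of acetonitrile at B3LYP-D3(BJ)/def2-SVP, in electronic energy, raises the barrier, counted from the separated molecules, by 2.1 kcal/mol, and going from the gas phase to the SMD (solvation model based on density) continuum model of acetonitrile at B3LYP-D3(BJ)/def2-SVP, in electronic energy, raises the barrier, counted from the separated molecules, by 2.4 kcal/mol. Going from the gas phase to a conductor-like polarizable continuum model of toluene at B3LYP-D3(BJ)/def2-SVP, in electronic energy, raises the barrier, counted from the separated molecules, by 1.1 kcal/mol, and going from the gas phase to the SMD (solvation model based on density) continuum model of toluene at B3LYP-D3(BJ)/def2-SVP, in electronic energy, raises the barrier, counted from the separated molecules, by 1.7 kcal/mol.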